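Start with the drawing: `C[B:1](C)[O:4][C:9](c1ccoc1)=[CH2:7].[CH2:3]=[O:6]>>C[B:1](C)[O:6][CH2:3][CH2:7][C:9](c1ccoc1)=[O:4]`. What sits on the reacting atoms? B1 carries two methyl groups and is bonded to O4, which gives it three neighbours. O4 is bonded to C9, and C9 bears a furan ring, joined through one of that ring's carbons, and a double bond to the methylene end C7. In the other molecule, C3 carries two hydrogens and a double bond to O6, and nothing else.

Partner A is `[CH2:7]=[C:9]([O:4][B:1](C)C)c1ccoc1`, which bears B1, O4, C7 and C9, and partner B is `[CH2:3]=[O:6]`, which bears C3 and O6. As drawn, from left to right, this step is an aldol addition of a boron enolate to an aldehyde over a ring of six in which boron passes from the enolate's oxygen to the aldehyde's.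

What has to change? Two bonds must form, C7-C3 and B1-O6, and one must break, O4-B1. In the same step, C9-O4 rises to a double bond, while C7-C9 and O6-C3 each drop to a single bond. The product has boron on O6 and a ketone at C9, with C3 and C7 linking the two oxygens.

That leaves you with three questions. Do the two new bonds come on at one pace? Which partner gives electrons? And how high is the barrier?

Go to the transition state. The reacting atoms form a ring of six atoms there, a chair. The optimised structure has lengths of 2.74 Å for C7-C3 and 1.72 Å for B1-O6 and 1.46 Å for O4-B1 at the transition state. For scale, take C7-C3 measuring 1.52 Å at the product end of the path and B1-O6 measuring 1.37 Å, and for the bond that breaks, O4-B1 measuring 1.38 Å at the reactant end of the path.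

To compare the bonds directly, you need a measure of their progress: the bond orders are of Wiberg's kind, in the IAO basis and the charges are IAO charges, at B3LYP-D3(BJ)/def2-SVP. Which of the two new bonds has come further? At the transition state, C7-C3 is less advanced than B1-O6: the bond order of B1-O6 at the transition state, 0.52, is larger than that of C7-C3, 0.11. In terms of progress, C7-C3 has made 11% of its change in bond order at the transition state and B1-O6 has made 41% of its change in bond order. And the bond that has to break? O4-B1 has made 23% of its change in bond order. Where between reactant and product does that place the saddle point? On average the three forming and breaking bonds stand at 25% of their change in bond order, and the transition state is early.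

Now the electrons. Partner B has given up 0.20 e of charge at the transition state, and partner A has taken up 0.20 e of charge at the transition state. Look at the two atoms of the new boron-oxygen bond. O6 carries -0.34 e on O6 at the reactant end of the path and -0.24 e on O6 at the transition state. B1 carries 0.42 e on B1 at the reactant end of the path and 0.36 e on B1 at the transition state.

How high is the barrier, then? You need the convention for the energies: here the level is ωB97M-V/def2-TZVP//B3LYP-D3(BJ)/def2-SVP in the gas phase, energies are told in electronic energy and a barrier is measured from the separated molecules, save where something else is named. The calculation gives a barrier that comes to -0.3 kcal/mol in electronic energy above the separated molecules at ωB97M-V/def2-TZVP//B3LYP-D3(BJ)/def2-SVP in the gas phase. Beside that stands a barrier that comes to 5.0 kcal/mol in electronic energy above the complex of the two partners at ωB97M-V/def2-TZVP//B3LYP-D3(BJ)/def2-SVP in the gas phase.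

The separated molecules first bind to a complex that lies 5.3 kcal/mol below them; the saddle point lies above that complex and below the separated molecules: hence the minus sign.

And where does the step end? It closes with a -36.2 kcal/mol reaction energy in electronic energy between the separate, relaxed molecules of the two sides at ωB97M-V/def2-TZVP//B3LYP-D3(BJ)/def2-SVP in the gas phase.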